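In `C1CC[C:2](=[CH2:6])[C:4](=[CH2:8])C1.C[C:9](C)=[S:3]>>C[C:9]1(C)[CH2:8][C:4]2=[C:2](CCCC2)[CH2:6][S:3]1` two new bonds have to be made, C8-C9 and C6-S3. C9-S3 drops to a single bond, C8-C4 drops to a single bond, C2-C6 drops to a single bond, and C4-C2 rises to a double bond. As drawn, from left to right, this step is a hetero-Diels-Alder reaction of a diene with a thiocarbonyl compound. Partner A is `[CH2:8]=[C:4]1CCCC[C:2]1=[CH2:6]`, which bears C2, C4, C6 and C8, and partner B is `C[C:9](C)=[S:3]`, which bears S3 and C9. Partner A holds its two methylene ends, C6 and C8, on a ring of carbons, and C9 carries two methyl groups. C6 and C8 are the outer carbons of partner A, so a new ring closes through S3 and C9. The two new bonds join unlike ends: carbon to carbon at one, carbon to sulfur at the other. Which of them has come further at the saddle point? Which partner hands over electrons, what does it cost to bend each partner into shape, and how high is the climb?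

The bond orders are of Wiberg's kind, in the IAO basis and the charges are IAO charges, at B3LYP-D3(BJ)/def2-SVP. The optimised saddle point has C8-C9 at 2.31 Å and C6-S3 at 2.55 Å at the transition state. The path ends with a C8-C9 distance of 1.55 Å at the product end of the path and a C6-S3 distance of 1.84 Å. How far has each bond come? At the transition state, C8-C9 and C6-S3 are about equally far along, with a C8-C9 bond order of 0.32 at the transition state and a C6-S3 bond order of 0.30. On average the two forming bonds stand at 31% of their change in bond order, and the transition state is early. The path runs in one stage.

Which way does charge move? Partner A has given up 0.14 e of charge at the transition state, and partner B has taken up 0.14 e of charge at the transition state. Which pair of frontier orbitals lies closer? The gap from the HOMO of partner A to the LUMO of partner B at B3LYP-D3(BJ)/def2-SVP, 4.5 eV, is smaller than the gap from the HOMO of partner B to the LUMO of partner A at B3LYP-D3(BJ)/def2-SVP, 5.4 eV.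

Now the energies: the level is ωB97M-V/def2-TZVP//B3LYP-D3(BJ)/def2-SVP in the gas phase, the energies are given in electronic energy and a barrier is counted from the separated molecules, unless something else is named. The climb comes out as a 12.9 kcal/mol barrier above the separated molecules, in electronic energy at ωB97M-V/def2-TZVP//B3LYP-D3(BJ)/def2-SVP in the gas phase. And what does the bending cost? The 13.9 kcal/mol of electronic energy to distort partner A, the 7.9 kcal/mol of electronic energy to distort partner B and the electronic interaction energy of -16.4 kcal/mol between them add up to the barrier of 5.4 kcal/mol in electronic energy above the separated molecules at B3LYP-D3(BJ)/def2-SVP in the gas phase. Where does the step end? The calculation closes it with a reaction energy that comes to -40.6 kcal/mol between the separate, relaxed molecules of the two sides, in electronic energy at ωB97M-V/def2-TZVP//B3LYP-D3(BJ)/def2-SVP in the gas phase.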